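Bonds to make in `O=c1o[cH:2][cH:8][cH:3][cH:5]1.CS[C:6](C)=[CH2:1]>>CS[C@@:6]1(C)[C@H:2]2OC(=O)[C@H:5]([CH:3]=[CH:8]2)[CH2:1]1`: C5-C1 and C2-C6 form, and no bond breaks outright. The ring of `O=c1[cH:5][cH:3][cH:8][cH:2]o1` has six atoms: C2, C8, C3, C5, the carbonyl carbon and the ring oxygen. C2 is bonded to the ring oxygen, and C5 to the carbonyl carbon. The alkene `[CH2:1]=[C:6](C)SC` has a methylene end, C1, and a substituted end, C6, which bears the methyl group and the methylthio group. The pairing as drawn puts C1 on C5 and C6 on C2. C1-C6 drops to a single bond, C8-C2 and C5-C3 each drop to a single bond, and C3-C8 rises to a double bond. In the product `CS[C@:6]1(C)[CH2:1][C@H:5]2[CH:3]=[CH:8][C@@H:2]1OC2=O`, C2 keeps the ring oxygen and C5 keeps the carbonyl carbon. The step drawn here, read from left to right, is a Diels-Alder reaction of a 2-pyrone with an alkene.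

The saddle point and the minima on both sides were optimised at B3LYP-D3(BJ)/def2-SVP, and every other level in these notes is a single point on those geometries. Open questions for later me: how high is the barrier at the geometry's own level? How far does that number differ at each of the other levels, and in which direction? What does the reaction energy come to at each of them? Unless something else is named, barriers are counted from the separated molecules and given in electronic energy, in the gas phase, at B3LYP-D3(BJ)/def2-SVP.

Shifts go down first, one functional after another, and within a functional one basis set after another. Opening the list, going from B3LYP-D3(BJ)/def2-SVP to M06-2X/6-311+G(d,p)//B3LYP-D3(BJ)/def2-SVP, in electronic energy in the gas phase, raises the barrier, counted from the separated molecules, by 2.0 kcal/mol. Next comes the second basis set with that functional: going from B3LYP-D3(BJ)/def2-SVP to M06-2X/def2-TZVP//B3LYP-D3(BJ)/def2-SVP, in electronic energy in the gas phase, raises the barrier, counted from the separated molecules, by 5.0 kcal/mol. Moving on to another functional, going from B3LYP-D3(BJ)/def2-SVP to PBE0-D3(BJ)/def2-SVP//B3LYP-D3(BJ)/def2-SVP, in electronic energy in the gas phase, lowers the barrier, counted from the separated molecules, by 2.8 kcal/mol. Its partner entry with the second basis set comes next: going from B3LYP-D3(BJ)/def2-SVP to PBE0-D3(BJ)/def2-TZVP//B3LYP-D3(BJ)/def2-SVP, in electronic energy in the gas phase, raises the barrier, counted from the separated molecules, by 1.5 kcal/mol. Last of the single points: going from B3LYP-D3(BJ)/def2-SVP to ωB97X-D/def2-TZVP//B3LYP-D3(BJ)/def2-SVP, in electronic energy in the gas phase, raises the barrier, counted from the separated molecules, by 8.6 kcal/mol.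

Now the barriers themselves, in the same order, headed by the geometry's own level. One set of structures, the saddle point and the minima on both sides as optimised at B3LYP-D3(BJ)/def2-SVP, gives a barrier in electronic energy above the separated molecules in the gas phase of 18.7 kcal/mol at B3LYP-D3(BJ)/def2-SVP, 20.7 kcal/mol at M06-2X/6-311+G(d,p), 23.7 kcal/mol at M06-2X/def2-TZVP, 15.9 kcal/mol at PBE0-D3(BJ)/def2-SVP, 20.2 kcal/mol at PBE0-D3(BJ)/def2-TZVP and 27.3 kcal/mol at ωB97X-D/def2-TZVP.

That leaves the reaction energies, which get their own paragraph and the same order of levels. For the step as drawn, the calculation arrives at a reaction energy that comes to -22.1 kcal/mol in electronic energy between the separate, relaxed molecules of the two sides at B3LYP-D3(BJ)/def2-SVP in the gas phase. The first single point brings a reaction energy that comes to -26.6 kcal/mol in electronic energy between the separate, relaxed molecules of the two sides at M06-2X/6-311+G(d,p)//B3LYP-D3(BJ)/def2-SVP in the gas phase. The second one brings a reaction energy that comes to -22.4 kcal/mol in electronic energy between the separate, relaxed molecules of the two sides at M06-2X/def2-TZVP//B3LYP-D3(BJ)/def2-SVP in the gas phase. Then comes a reaction energy that comes to -32.0 kcal/mol in electronic energy between the separate, relaxed molecules of the two sides at PBE0-D3(BJ)/def2-SVP//B3LYP-D3(BJ)/def2-SVP in the gas phase. After that the entry is a reaction energy that comes to -25.6 kcal/mol in electronic energy between the separate, relaxed molecules of the two sides at PBE0-D3(BJ)/def2-TZVP//B3LYP-D3(BJ)/def2-SVP in the gas phase. The list closes with a reaction energy that comes to -22.2 kcal/mol in electronic energy between the separate, relaxed molecules of the two sides at ωB97X-D/def2-TZVP//B3LYP-D3(BJ)/def2-SVP in the gas phase.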